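`CC(C)(c1cccc(Cl)c1)[C:5]#[CH:1].C[S:4][OH:7]>>CC(C)(c1cccc(Cl)c1)[C:5](=[CH2:1])[S@@:4](C)=[O:7]`

`CC(C)(C1CCC1)[C:5]#[CH:1].C[S:4][OH:7]>>CC(C)(C1CCC1)[C:5](=[CH2:1])[S@:4](C)=[O:7]`

The pair shown is made of two reactions of a single class: from left to right as drawn, a syn addition of a sulfenic acid to an alkyne over five centres, giving the vinyl sulfoxide each time.

One group is swapped between the two drawings: the 3-chlorophenyl member carries a 3-chlorophenyl ring where the cyclobutyl member carries a cyclobutyl ring. On the left-hand side of each reaction stand two molecules. One is a terminal alkyne, with C1 as its hydrogen-bearing end and C5 as the inner alkyne carbon. The other is the sulfenic acid, with a methyl group on S4, S4 bonded to O7, and O7 bonded to H7. On the right-hand side of each reaction stands one molecule, the vinyl sulfoxide.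

Reading the two sides against each other, for both members, two bonds are new, C1-H7 and C5-S4, and one is gone, O7-H7. C1-C5 is drawn as a triple bond on the left and as a double bond on the right. The bond between sulfur and oxygen is drawn single on the left and double on the right.

Now the swapped group. In the 3-chlorophenyl member and in the cyclobutyl member alike, it is attached to the carbon that carries the two methyl groups, and that carbon is bonded to C5. The group stands on no atom whose bonds change and next to none: on the left-hand side and on the right-hand side, one carbon lies between it and C5.

A difference of 1.0 kcal/mol or less is too close to call; above that, the lower reaction energy is the more negative or less positive one; reactants and products keep the structures optimised at B3LYP-D3(BJ)/def2-SVP, where their harmonic frequencies are computed as well; right-hand side less left-hand side, taken between the separate, relaxed molecules of the two sides: that is either member's reaction energy; neither the level nor the medium changes: each number is a reaction energy at B3LYP-D3(BJ)/def2-SVP in the gas phase; in the zero-point-corrected energy each molecule's electronic energy is raised by the zero-point energy of its harmonic vibrations.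

The 3-chlorophenyl member has a reaction energy of -27.6 kcal/mol in electronic energy, the cyclobutyl member one of -23.7 kcal/mol, so that the 3-chlorophenyl member lies 3.9 kcal/mol lower.

In the zero-point-corrected energy the reaction energy of the 3-chlorophenyl member is -24.5 kcal/mol and that of the cyclobutyl member -20.6 kcal/mol; the two differ by 3.9 kcal/mol, with the 3-chlorophenyl member the lower.

Subtracting the 3-chlorophenyl member's reaction energy from the cyclobutyl member's gives the energy of a formal exchange: the cyclobutyl member's reaction forwards, the 3-chlorophenyl member's backwards.

The 3-chlorophenyl member's reaction energy shifts by +3.1 kcal/mol between electronic energy and the zero-point-corrected energy; the cyclobutyl member's shifts by +3.1 kcal/mol; the difference is +3.9 kcal/mol both times: unchanged to the tenth.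

The count for this class covers 217 pairs built from 172 reactions: the median shift of a reaction energy is 2.9 kcal/mol in size, the median change of a difference 0.1 kcal/mol; eight in ten differences change by 0.2 kcal/mol or less; a lower member can be named in electronic energy in 144 pairs: in the zero-point-corrected energy the same member is lower in 143, the other in none, and the call is too close in 1; this pair is part of that count.

For one more pair from the class, no correction is applied: the difference in electronic energy is taken over in the zero-point-corrected energy, and eight times out of ten that misses by 0.2 kcal/mol or less; the ranking is kept in 143 of 144 ranked pairs; the 0.1 kcal/mol of a difference compares with 2.9 kcal/mol for a reaction energy on its own: at least double; what is measured is the change of the kind of energy, not the error of the harmonic treatment.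

The rule holds exactly here: the difference is the same to the tenth at both settings; and the 3-chlorophenyl member keeps the lower reaction energy from electronic energy to the zero-point-corrected energy.

How often such an estimate holds was counted on some computed cases of the class; for further cases it may hold less often.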